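Bonds to make and break, reading `COC[C:4]([CH:1]=[CH2:9])=[N+:8]=[N-:7]>>COC[C:4]1=[CH:1][CH2:9][N:7]=[N:8]1`: C9-N7 has to form, and no pair of bonded atoms comes apart. The step drawn here, read from left to right, is a 1,5-electrocyclisation of a vinyldiazo compound to a 3H-pyrazole. Left side: an open chain in which C4 is the diazo carbon, double-bonded to N8, and N8 is double-bonded to the terminal N7, with a formal plus on N8 and a formal minus on N7. C4 also carries the vinyl group, made up of C1 and C9. Right side: a neutral five-membered ring with two adjacent nitrogens. The new C9-N7 bond closes it. C1-C4 rises to a double bond, and C9-C1 drops to a single bond. The link from C4 to N8 is drawn single here, and the formal charges are gone. At the reacting carbons, C9 bears two hydrogens, C1 bears one, and C4 bears the methoxymethyl group. By reaction energy is meant the difference between the reactant and the product, each at its lowest located minimum; electronic energies in the gas phase are used throughout; one set of geometries, optimised at B3LYP-D3(BJ)/def2-SVP, serves both levels. This step's reaction energy reads -6.9 kcal/mol at B3LYP-D3(BJ)/def2-SVP and -14.7 kcal/mol at ωB97M-V/def2-TZVP: the reaction energy shifts by -7.8 kcal/mol. In this class, with 97 steps counted, the median shift is -6.7 kcal/mol and eight of ten fall between -7.8 kcal/mol and -5.7 kcal/mol; among those counted, this step lies at the lower end of that span. On a further step of the class, the class's rule gives that step's reaction energy at ωB97M-V/def2-TZVP as the one at B3LYP-D3(BJ)/def2-SVP less 6.7 kcal/mol, allowing 1.1 kcal/mol (how far that span reaches from its median); what the margin covers is the shift's spread among the counted steps, not the error of either level. This step by the rule: -6.9 kcal/mol less 6.7 kcal/mol comes to -13.6 kcal/mol, against -14.7 kcal/mol at ωB97M-V/def2-TZVP, a gap of 1.1 kcal/mol, inside the margin.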